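Look at the reactant with me before any number comes in. It is `C[C:8](=[O:2])[C:6](O)=[C:4](C)C`. C4 carries two methyl groups and is drawn with a double bond to C6. C6 carries a hydroxyl group and is bonded to C8. C8 is the carbonyl carbon, with the oxygen O2 on one side and a methyl group on the other; in the labelling of channel 1, `C[C:4](C)=[C:6](O)[C:8](=O)[CH3:1]`, that methyl carbon is C1.

What can this skeleton do? Two things are told here. In channel 2, `C[C:8](=[O:2])[C:6](O)=[C:4](C)C>>C[C:8]1=[C:6](O)[C:4](C)(C)[O:2]1`, the new bond C4-O2 forms. C4-C6 drops to a single bond, C6-C8 rises to a double bond, and C8-O2 drops to a single bond. The product has a ring of four atoms. In channel 1, `C[C:4](C)=[C:6](O)[C:8](=O)[CH3:1]>>C[C:4](C)([C:6](O)=[C:8]=O)[CH3:1]`, the methyl carbon changes its partner: C1-C8 breaks and C1-C4 forms. C6-C4 drops to a single bond and C6-C8 rises to a double bond. You read the product as a ketene with a tert-butyl group next to it. In both channels the reacting atoms at the saddle point form a ring of four atoms.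

What would you say from the structures alone? The forecaster reasoned that a methyl group shifting over three carbons would have no orbital symmetry in its favour. It reasoned that the bridging carbon would be only weakly bound to both termini, and that the hydroxyl group could do nothing for such a bridge. For the ring closure the forecaster pictured a four-electron closure that should be symmetry-allowed, and it thought that bonding would be kept throughout. The forecaster expected that channel 2 would have the smaller barrier, by a wide margin.

Before the energies, a word on conventions: barriers are counted from the reactant as the data set optimised it on its own; unless something else is named they are given in electronic energy, in the gas phase, at B3LYP-D3/TZVP. The energies are the RGD1 data set's own, at B3LYP-D3/TZVP; the set assigned each saddle point to its reaction with a trained classifier and reports no path followed from any of them at a DFT level; bond orders and charges are ours, at B3LYP-D3(BJ)/def2-SVP on the data set's geometries. On which channel has which barrier, the blind forecast that channel 2 would have the lower barrier holds: the barrier in electronic energy at B3LYP-D3/TZVP in the gas phase (above the reactant as the data set optimised it on its own) on channel 1, 89.1 kcal/mol, is higher than that on channel 2, 55.5 kcal/mol. And the size of the gap? The blind forecast of 25.0 kcal/mol for the gap by which channel 2 would lie below the other, both barriers taken in electronic energy at B3LYP-D3/TZVP in the gas phase (above the reactant as the data set optimised it on its own), came out 8.6 kcal/mol too small.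

Stated directly, the barrier in electronic energy at B3LYP-D3/TZVP in the gas phase (above the reactant as the data set optimised it on its own) of channel 2 lies 33.6 kcal/mol below that of channel 1. No winner is named among these channels: the data set holds further channels from this reactant that are not told here.

Now the products. Channel 2 shows a reaction energy on channel 2 of 32.2 kcal/mol in electronic energy at B3LYP-D3/TZVP in the gas phase (between the molecules of the two sides, each as the data set optimised it on its own), and side by side the reaction energy in electronic energy at B3LYP-D3/TZVP in the gas phase (between the molecules of the two sides, each as the data set optimised it on its own) on channel 2, 32.2 kcal/mol, is higher than that on channel 1, 20.9 kcal/mol.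

How far have the bonds come at each saddle point? You need one definition: bond orders are Wiberg bond orders in the IAO basis, at B3LYP-D3(BJ)/def2-SVP on the data set's geometries. For the ring closure, C4-O2 has made 46% of its change in bond order at the transition state of channel 2. For the methyl shift, C1-C4 has made 37% of its change in bond order at the transition state of channel 1, and C1-C8 has made 56% of its change in bond order. Averaged, the two forming and breaking bonds have made 47% of their change in bond order on average, and the calculation assigns a synchronicity of 0.80 at the transition state of channel 1. On the position of the two saddle points, the transition state is central in both channels.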